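How much does the barrier of this step depend on the level of theory?

Start with the bonds in `c1csc(/[CH:5]=[CH:3]/[CH:4]=[CH2:7])c1.C/[CH:8]=[CH:1]\C=O>>C[C@H:8]1[C@H:5](c2cccs2)[CH:3]=[CH:4][CH2:7][C@H:1]1C=O`: C7-C1 forms and C5-C8 forms. Those two new bonds join the two molecules. C7 is the methylene end of the chain in `[CH2:7]=[CH:4]/[CH:3]=[CH:5]/c1cccs1`, and C5 is the chain carbon at the other end, the one that carries the sulfur ring. In `C/[CH:8]=[CH:1]\C=O`, C1 carries the formyl group and C8 carries the methyl group. Read along the chain and the drawn double bonds move: C3-C5 drops to a single bond, C7-C4 drops to a single bond, and C4-C3 rises to a double bond. In the other molecule, C1-C8 drops to a single bond. Count round the product `C[C@@H:8]1[C@H:1](C=O)[CH2:7][CH:4]=[CH:3][C@H:5]1c1cccs1`: C1, C7, C4, C3, C5 and C8 make a six-membered ring, with C3 and C4 as its double bond. As drawn, from left to right, this step is a Diels-Alder reaction.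

Now to the calculation. The saddle point between these two sides is exo, with the formyl group s-cis to the C1-C8 double bond, and there the reacting atoms form a ring of six atoms. That saddle point and the minima on both sides were optimised at B3LYP-D3(BJ)/def2-SVP. The energies at M06-2X/6-31G(d) and ωB97X-D/def2-TZVP are single points on those same geometries. Your question has three parts. What does each of the other two levels do to the barrier? How high is the barrier at each level? And what does the reaction energy come to at each?

We need one convention before any energy: unless something else is named, barriers are counted from the separated molecules and given in electronic energy, in the gas phase, at B3LYP-D3(BJ)/def2-SVP.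

Take the shifts before the barriers, one level at a time. Begin with the first of the single-point levels. In electronic energy in the gas phase, the change from B3LYP-D3(BJ)/def2-SVP to M06-2X/6-31G(d)//B3LYP-D3(BJ)/def2-SVP moves the barrier, counted from the separated molecules, by 1.0 kcal/mol: the two values count as about the same. Now the second of them. In electronic energy in the gas phase, the change from B3LYP-D3(BJ)/def2-SVP to ωB97X-D/def2-TZVP//B3LYP-D3(BJ)/def2-SVP raises the barrier, counted from the separated molecules, by 6.6 kcal/mol.

Next, the height of the barrier itself. Level after level on the same structures (the saddle point and the minima on both sides, from B3LYP-D3(BJ)/def2-SVP), the barrier in electronic energy above the separated molecules in the gas phase reads 14.2 kcal/mol at B3LYP-D3(BJ)/def2-SVP, 15.2 kcal/mol at M06-2X/6-31G(d) and 20.8 kcal/mol at ωB97X-D/def2-TZVP.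

Now the reaction energies, in the same order. For the two ends of the step, the calculation has a reaction energy that comes to -36.9 kcal/mol in electronic energy between the separate, relaxed molecules of the two sides at B3LYP-D3(BJ)/def2-SVP in the gas phase. Next comes a reaction energy that comes to -45.3 kcal/mol in electronic energy between the separate, relaxed molecules of the two sides at M06-2X/6-31G(d)//B3LYP-D3(BJ)/def2-SVP in the gas phase. The series closes with a reaction energy that comes to -41.0 kcal/mol in electronic energy between the separate, relaxed molecules of the two sides at ωB97X-D/def2-TZVP//B3LYP-D3(BJ)/def2-SVP in the gas phase.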